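Two bonds have to be made in `CN(C)C(=O)[CH:3]=[N+:4]=[N-:6].C[C:9]#[C:1]C>>CN(C)C(=O)[C@@H:3]1[N:4]=[N:6][C:1](C)=[C:9]1C`: C3-C9 and N6-C1. No bond is drawn as broken, yet C3-N4 drops to a single bond and C9-C1 drops from a triple to a double bond. The atoms C3, N4, N6, C1 and C9 end up in a ring of five atoms. The step drawn here, read from left to right, is a 1,3-dipolar cycloaddition of a diazo compound to an alkyne.

How high is the saddle point on this way? Before any number can answer, two things have to be known: which kind of energy is quoted, and from which zero it is counted. Unless something else is named, barriers are counted from the separated molecules and given in electronic energy, in the gas phase, at ωB97M-V/def2-TZVP//B3LYP-D3(BJ)/def2-SVP. On that convention the step has a barrier that comes to 23.1 kcal/mol in electronic energy above the separated molecules at ωB97M-V/def2-TZVP//B3LYP-D3(BJ)/def2-SVP in the gas phase.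

What happens once the vibrations enter? With the zero-point term the step shows a barrier that comes to 24.5 kcal/mol in electronic energy with zero-point energy above the separated molecules at ωB97M-V/def2-TZVP//B3LYP-D3(BJ)/def2-SVP in the gas phase. The next kind of energy brings a barrier that comes to 23.8 kcal/mol in enthalpy above the separated molecules at ωB97M-V/def2-TZVP//B3LYP-D3(BJ)/def2-SVP in the gas phase. The free energy of activation is the Gibbs energy of the transition state minus that of the starting species, each taken in a stated standard state. Its harmonic form gives a barrier that comes to 36.9 kcal/mol in free energy (harmonic, 1 atm) above the separated molecules at ωB97M-V/def2-TZVP//B3LYP-D3(BJ)/def2-SVP in the gas phase.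

A sceptic has two further questions about that quantity. What happens when the low modes are treated differently? The calculation then has a barrier that comes to 37.0 kcal/mol in free energy (low modes after Grimme, 1 atm) above the separated molecules at ωB97M-V/def2-TZVP//B3LYP-D3(BJ)/def2-SVP in the gas phase. And which standard state is meant? A change of standard state leaves the step with a barrier that comes to 35.1 kcal/mol in free energy (low modes after Grimme, 1 M) above the separated molecules at ωB97M-V/def2-TZVP//B3LYP-D3(BJ)/def2-SVP in the gas phase. The harmonic version of it shows a barrier that comes to 35.0 kcal/mol in free energy (harmonic, 1 M) above the separated molecules at ωB97M-V/def2-TZVP//B3LYP-D3(BJ)/def2-SVP in the gas phase.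

So far every count has started from the separated molecules. The two partners also form a complex, and that minimum at the reactant end of the path offers a second zero. From it the step has a barrier that comes to 25.5 kcal/mol in electronic energy above the complex of the two partners at ωB97M-V/def2-TZVP//B3LYP-D3(BJ)/def2-SVP in the gas phase. In free energy the same zero gives a barrier that comes to 27.0 kcal/mol in free energy (low modes after Grimme, 1 M) above the complex of the two partners at ωB97M-V/def2-TZVP//B3LYP-D3(BJ)/def2-SVP in the gas phase.

How far apart do the two zeros lie at the level of the geometries? Counted from the complex of the two partners the barrier in electronic energy at B3LYP-D3(BJ)/def2-SVP in the gas phase is 4.9 kcal/mol higher than counted from the separated molecules. The depth of the complex is no sharp number here: in a double-zeta basis close partners borrow each other's basis functions, and that lowers both the complex and the transition state by a few kcal/mol against the separated molecules.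

One thing remains to be known: where does the step lead? The step shows a reaction energy that comes to -47.1 kcal/mol in electronic energy between the minima at the two ends of the path at ωB97M-V/def2-TZVP//B3LYP-D3(BJ)/def2-SVP in the gas phase. The path has a reaction energy that comes to -42.4 kcal/mol in electronic energy between the minima at the two ends of the path at B3LYP-D3(BJ)/def2-SVP in the gas phase.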